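Which bonds are made and broken, between which labelled atoms, in `O=[C:8]1[CH2:4]/[C:7](=C/OC(F)(F)F)[O:6]1>>O=[C:8]=[O:6].FC(F)(F)OC=[C:7]=[CH2:4]`? As drawn, from left to right, this step is a loss of carbon dioxide from a 4-alkylidene beta-lactone to an allene. C4-C8 and O6-C7 break, and C4-C7 and C8-O6 each rise to a double bond. The reactant, `O=[C:8]1[CH2:4]/[C:7](=C/OC(F)(F)F)[O:6]1`, is a four-membered ring of three carbons and one oxygen. C8 is the carbonyl carbon of the ring, bonded to C4 and O6 and double-bonded to an unlabelled oxygen outside the ring. C4 is a methylene carbon with two hydrogens. C7 is bonded to C4 and O6 and carries an exocyclic double bond to a carbon that bears one hydrogen and a trifluoromethoxy group, whose oxygen is bonded to a carbon with three fluorine atoms. One product, carbon dioxide `O=[C:8]=[O:6]`, consists of C8, O6 and the unlabelled oxygen. The other, the allene `[CH2:4]=[C:7]=COC(F)(F)F`, has C7 at its centre, with C4 as a terminal methylene carbon at one end and the carbon bearing the trifluoromethoxy group at the other. One level serves throughout, B3LYP-D3(BJ)/def2-SVP, and the energies are electronic; the zero of every barrier is the reactant at its lowest located minimum; the geometries are those optimised in the gas phase, and a solvent model enters by single-point energies on them. This step has a barrier of 54.5 kcal/mol in the gas phase and one of 54.6 kcal/mol in a conductor-like polarizable continuum model of toluene, and the shift is +0.1 kcal/mol. Across the 60 steps counted in this class, eight of ten shifts lie from -1.9 kcal/mol to -0.2 kcal/mol, around a median of -1.1 kcal/mol; this step belongs to those counted and lies above that span. For a further step that belongs to this class, the class's rule gives that step's barrier in the conductor-like model of toluene as the one in the gas phase less 1.1 kcal/mol, the margin being 0.9 kcal/mol (so far does the span reach from its median); the margin tells how well the one medium's barrier can stand in for the other's, nothing on the continuum model's accuracy; more than half of the median shift is margin here (0.9 kcal/mol of 1.1 kcal/mol): the direction carries to a further step, the size much less so. Taking this step as the case, 54.5 kcal/mol less 1.1 kcal/mol is 53.4 kcal/mol, beside 54.6 kcal/mol computed in the conductor-like model of toluene; the gap, 1.2 kcal/mol, lies outside the margin; without the 1.1 kcal/mol of the rule the gap is 0.1 kcal/mol, the smaller of the two: here the 1.1 kcal/mol takes the estimate further off.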